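The reactant `O=C[c:3]1[cH:2][nH:1][nH:8]1` is a ring of four atoms as drawn. N1 and N8 are joined to each other, and each of them carries a hydrogen. C2 carries a hydrogen as well, while C3 bears a formyl group. The carbon atoms C2 and C3 are joined by the double bond of the ring.

What has to happen to reach `[H]/[N:1]=[CH:2]\[C:3](C=O)=[N:8]/[H]`? The N1-N8 bond breaks, and the ring is thereby opened to a chain. C2-N1 rises to a double bond. C3-N8 rises to a double bond too. C2-C3 drops to a single bond. The formyl group stays on C3 throughout, and both nitrogen atoms keep their hydrogens.

How high should the climb be? The forecaster reasoned that a bond between two nitrogen atoms should be weak and that the neighbouring lone pairs should weaken it further. It reasoned that the formyl group would extend the conjugation of the emerging chain and so would ease the opening. The forecaster thought that the lone pairs would have to turn past each other and that the hydrogens on nitrogen would have to swing round, so that some barrier should remain.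

Where should the top of the path lie, and how should the path be shaped? The forecaster expected the twisting of the two nitrogen centres to develop gradually along the whole path, so its guess for the position was central. The forecaster pictured the breaking and the twisting as one coupled motion, so it expected a single stage.

Before the path is followed, two conventions are needed. On the energies: unless something else is named, an energy here is an electronic energy at B3LYP-D3(BJ)/def2-SVP in the gas phase, and a barrier is counted from the minimum at the reactant end of the path. On the bonds: the bond orders are of Wiberg's kind, in the IAO basis.

What does the bond between the nitrogen atoms look like at the top of the path? In the calculation, 41% into the stretch of the path in which the bonds change, the electronic energy at B3LYP-D3(BJ)/def2-SVP in the gas phase stands at 36.3 kcal/mol above the minimum at the reactant end of the path; N1-N8 is 2.01 Å long (bond order 0.72). As for the location of the saddle point, the transition state comes at 41% of the stretch of the path in which the bonds change.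

How high is that top? The climb comes out as a 36.3 kcal/mol barrier in electronic energy above the minimum at the reactant end of the path at B3LYP-D3(BJ)/def2-SVP in the gas phase. A second level on the same geometry gives a 36.8 kcal/mol barrier in electronic energy above the minimum at the reactant end of the path at ωB97M-V/def2-TZVP//B3LYP-D3(BJ)/def2-SVP in the gas phase. As to the height, the blind forecast of 27.0 kcal/mol for the barrier in electronic energy above the minimum at the reactant end of the path at B3LYP-D3(BJ)/def2-SVP in the gas phase came out 9.3 kcal/mol too low.

On where the top lies among the bond changes: the blind forecast that the transition state would be central does not hold: judged by how far the bond changes have come, the transition state is early.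

The thing to look at next is the same pair of nitrogen atoms at the product end of the stretch. There, 99% into the stretch of the path in which the bonds change, the electronic energy at B3LYP-D3(BJ)/def2-SVP in the gas phase stands at 3.8 kcal/mol above the minimum at the reactant end of the path; N1-N8 is 2.35 Å long (bond order 0.14).

The blind forecast that the path would run in one stage holds: the path runs in one stage.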